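`C/[N:6]=[N+:7](\C)[N-:3]c1c(F)c(F)c(F)c(F)c1F.Cl[C:1]#[CH:8]>>C[N:6]1[N:7](C)[N:3](c2c(F)c(F)c(F)c(F)c2F)[CH:8]=[C:1]1Cl`

`C/[N:6]=[N+:7](\C)[N-:3]c1cccc(Cl)c1.Cl[C:1]#[CH:8]>>C[N:6]1[N:7](C)[N:3](c2cccc(Cl)c2)[CH:8]=[C:1]1Cl`

Each of the two reactions drawn here, read from left to right, is a 1,3-dipolar cycloaddition of an azimine to an alkyne.

The single change between the two structures is the group on N3: a pentafluorophenyl ring in the pentafluorophenyl member, a 3-chlorophenyl ring in the 3-chlorophenyl member. The pentafluorophenyl ring carries fluorine on each of its five remaining carbons; the 3-chlorophenyl ring carries one chlorine, meta to the carbon bonded to N3. Everything else is common to both members. The azimine is a chain of three nitrogens, N6, N7 and N3: N6 carries a methyl group and is drawn double-bonded to N7, N7 carries a methyl group and the formal positive charge, and N3 carries the formal negative charge. The alkyne is chloroacetylene, with chlorine on C1, hydrogen on C8 and a triple bond between them. Two bonds form, N6-C1 and N3-C8. Nothing is drawn as breaking. N6-N7 drops to a single bond, and C1-C8, triple in the alkyne, stands as a double bond in the product. The changed group sits directly on N3, an end of the nitrogen chain and an atom that gains a new bond; its own ring atoms take no part in the bond changes. Each product is a neutral five-membered ring of N6, N7, N3, C8 and C1, in that order around the ring, with chlorine on C1, hydrogen on C8, methyl groups on N6 and N7, and the varied ring on N3.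

Both kinds of energy are computed on one set of geometries, optimised at B3LYP-D3(BJ)/def2-SVP, with the harmonic frequencies from there; the level and the medium stay the same throughout: B3LYP-D3(BJ)/def2-SVP, in the gas phase; the zero of both barriers is the separated molecules; which barrier is the lower is said only for gaps over 1.0 kcal/mol; to get the zero-point-corrected energy, the harmonic vibrations' zero-point energy is added to the electronic energy.

In electronic energy the barrier is 9.4 kcal/mol for the pentafluorophenyl member and 11.5 kcal/mol for the 3-chlorophenyl member, a gap of 2.1 kcal/mol with the pentafluorophenyl member as the lower.

The barriers in the zero-point-corrected energy are 10.2 kcal/mol for the pentafluorophenyl member and 12.1 kcal/mol for the 3-chlorophenyl member; between the two lies a gap of 1.9 kcal/mol, the pentafluorophenyl member being the lower.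

Going from electronic energy to the zero-point-corrected energy, the barrier of the pentafluorophenyl member moves by +0.8 kcal/mol, that of the 3-chlorophenyl member by +0.6 kcal/mol; with its sign, as the 3-chlorophenyl member's barrier less the pentafluorophenyl member's, the gap reads +2.1 kcal/mol and then +1.9 kcal/mol: a move of 0.2 kcal/mol.

With 532 pairs of 359 reactions of this class counted, by size, the median move is 0.9 kcal/mol for a barrier and 0.2 kcal/mol for a gap, and eight gaps of ten move by 0.3 kcal/mol or less; counted over the 355 pairs whose gap is called in electronic energy: the same order in the zero-point-corrected energy in 342, the other order in none, too close to call in 13; this pair is among those counted.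

Turning to a further pair of the class, the gap in the zero-point-corrected energy is estimated as the gap in electronic energy, plus or minus 0.3 kcal/mol in eight cases of ten; a single barrier is another matter: its median move, 0.9 kcal/mol, is at least twice the gap's, 0.2 kcal/mol; how true the harmonic treatment is lies outside these numbers.

This pair's gap moves by 0.2 kcal/mol, within the allowance of 0.3 kcal/mol; the pair's order holds: the pentafluorophenyl member has the lower barrier in electronic energy and in the zero-point-corrected energy.

How often such an estimate holds was counted on some computed cases of the class; for further cases it may hold less often.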